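The forecaster could see the drawn structures, the list of bonds that change and the kind of calculation asked for. It could see no energy, no length and no bond order. The reaction as drawn is `C=[CH:9][CH2:5][CH:1](C)[NH:2]O>>C[CH:1]=[CH2:5].C=[CH:9][NH:2]O`. In the reactant `C=[CH:9][CH2:5][CH:1](C)[NH:2]O`, C1 carries a methyl group and N2, and N2 carries a hydroxyl group. C5 is the methylene group between C1 and the vinyl carbon C9. In the products, N2 sits on C9 in `C=[CH:9][NH:2]O`, and C1 and C5 are the double bond of `[CH2:5]=[CH:1]C`. Between the two pictures N2-C9 forms, C5-C9 breaks and C1-N2 breaks. The four reacting atoms N2, C1, C5 and C9 make up a ring of four atoms at the transition state.

From this the forecaster reasoned toward a barrier. It reasoned that nitrogen, unlike hydrogen, has no compact round orbital to bridge two carbons smoothly. A ring of four heavy atoms was thought to be an unfavourable arrangement for such a shift, so the barrier should exceed that of a retro-ene step through a ring of six. The forecaster thought the lone pair on nitrogen would help somewhat, since it could begin to bond to C9 while C1-N2 stretched. The forecaster argued that the hydroxyl group should make nitrogen a poorer partner for C9 but a better leaving group from C1. On the position, the forecaster assumed that bond breaking and bond making would be comparably advanced, so the transition state should be central. On the lengths, it expected C1-N2 to be strongly stretched, and it expected the forming N2-C9 contact to be somewhat shorter than that.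

The energies are electronic energies at B3LYP-D3/TZVP in the gas phase, each side as the set optimised it, each molecule on its own: the energies and the saddle point come from the RGD1 data set, which assigned the saddle point to this reaction with a trained classifier and reports no path followed from it at a DFT level. Ours are the bond orders (Wiberg, IAO basis) and the IAO charges, at B3LYP-D3(BJ)/def2-SVP on the set's geometries.

For the geometry of the four-atom ring, the calculation gives lengths of 1.49 Å for N2-C9 and 2.13 Å for C5-C9 and 1.57 Å for C1-N2 at the transition state. The bond orders say how much of each bond is there: the calculation gives a bond order of 0.90 for N2-C9 and a bond order of 0.80 for C1-N2. On the two breaking bonds: the bond order of C1-N2 at the transition state, 0.80, is larger than that of C5-C9, 0.43. As shares of each bond's change: N2-C9 has made 80% of its change in bond order at the transition state, C5-C9 has made 59% of its change in bond order, and C1-N2 has made 19% of its change in bond order. Bond making is thus ahead of bond breaking, whereas the forecaster had expected the two to be comparably advanced. Averaged, the three forming and breaking bonds have made 53% of their change in bond order on average. The calculation also gives a charge of -0.48 e on C5.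

Now the energies. The calculation gives a 75.8 kcal/mol barrier above the reactant. The two sides differ by a 20.9 kcal/mol reaction energy. For the back reaction the calculation gives a reverse barrier of 54.9 kcal/mol above the separate products.

Item by item, then. On the position of the saddle point: the blind forecast that the transition state would be central holds: this is a central transition state. On the forming bond: the blind forecast of 1.95 Å for N2-C9 at the transition state is 0.46 Å longer than the calculated value. On the bond from nitrogen to C1: the forecast of 2.15 Å for C1-N2 is 0.58 Å longer than the calculated value. On the energy: the blind forecast of 58.0 kcal/mol for the barrier lies 17.8 kcal/mol under the calculated value.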